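Student: What has to happen in `O=c1o[cH:4][cH:9][cH:8][cH:3]1.N#Cc1ccc([CH:5]=[CH2:7])cc1>>N#Cc1ccc([C@@H:5]2[C@H:3]3C(=O)O[C@H:4]([CH:9]=[CH:8]3)[CH2:7]2)cc1`, and how high is the barrier?

Tutor: Start with the bonds. Two have to form, C3-C5 and C4-C7, and none has to break outright. Three bonds that are double in a drawing with localized bonds change as well: C3-C8 drops to a single bond, C9-C4 drops to a single bond, and C5-C7 drops to a single bond. C8-C9 rises to a double bond.

Now see where these atoms sit. Take the ring partner, a six-membered ring of five carbons and one oxygen. The ring oxygen is bonded to the carbonyl carbon and to C4, and the carbonyl carbon is bonded to C3. C3, C8, C9 and C4 make a stretch of four carbons, with C3 and C4 as its ends. The other partner is an aryl ring of six carbons with a vinyl group and, para to it, a cyano group. C5 is the vinyl carbon bonded to the aryl ring, and C7 is the methylene end.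

The product as drawn pairs C5 with C3, the carbon next to the carbonyl carbon, and C7 with C4, the carbon next to the ring oxygen. C3 and C4 are now bridgeheads, joined by three bridges of two atoms each: C8 and C9, with their double bond; C5 and C7, with the aryl ring on C5; and the carbonyl carbon with the ring oxygen. The ester group stays in place, and no atom leaves. C3, C4 and C5 are drawn with defined configuration. No bond of the aryl ring or the cyano group stands among the changes. All of this belongs to one step with one saddle point, and that saddle point is what we put a number on now.

No structure was relaxed in a solvent: each number there rests on single points at the gas-phase geometries and is set against the gas phase; energies are electronic, at B3LYP-D3(BJ)/def2-SVP, the barrier counted from the complex of the two partners; 0.5 kcal/mol or less counts as about the same.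

The calculation gives this step a barrier of 22.6 kcal/mol in the gas phase.

In acetonitrile the conductor-like model lowers the barrier by 2.1 kcal/mol and SMD lowers it by 3.0 kcal/mol.

In toluene the conductor-like model lowers the barrier by 1.1 kcal/mol and SMD lowers it by 2.0 kcal/mol.

Acetonitrile leaves the barrier 1.0 kcal/mol below where toluene leaves it, both in the conductor-like model.

The charges are IAO charges.

The labelled atoms are the carbons C3, C4, C5, C7, C8 and C9 as drawn, and at them C3-C5 and C4-C7 form, C3-C8, C9-C4 and C5-C7 drop to single bonds, and C8-C9 rises to a double bond.

At the transition state the labelled atoms bear about as much charge, signs aside, as at the reactant end of the path.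

Take 100 steps computed alike whose labelled atoms bear about as much charge, signs aside, at the transition state: acetonitrile in the conductor-like model lowers the barrier in 47 of them, leaves it about the same in 35 and raises it in 18; this step is among the 47 with the lower barrier; in SMD acetonitrile lowers this step's barrier.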